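`CC(C)/[CH:1]=[S+:7]/[O-:5].Fc1cccc([CH:4]=[CH2:6])c1`

An isopropyl group and a hydrogen sit on C1, which is doubly bonded to S7; S7 in turn carries O5, with a positive formal charge on S7 and a negative one on O5. In the alkene, C4 bears a hydrogen and a phenyl ring with fluorine in the meta position, and C6 is a methylene end. The step as drawn is `CC(C)/[CH:1]=[S+:7]/[O-:5].Fc1cccc([CH:4]=[CH2:6])c1>>CC(C)[C@H:1]1[S:7][O:5][C@H:4](c2cccc(F)c2)[CH2:6]1`. The step drawn here, read from left to right, is a 1,3-dipolar cycloaddition of a sulfine (a thiocarbonyl oxide) to an alkene. The product is a saturated ring of five atoms, with sulfur and oxygen next to each other. Two bonds form, C1-C6 and O5-C4, which places the isopropyl-bearing carbon C1 next to the methylene carbon C6 and joins the aryl-bearing carbon C4 to oxygen. In the same step, C1-S7 drops to a single bond and C6-C4 drops to a single bond. The formal charges on S7 and O5 are gone in the product, where S7 is bonded to C1 and O5 alone. C1 and C4 are stereocentres in the product as drawn.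

For what follows, the level is B3LYP-D3(BJ)/def2-SVP in the gas phase and the energies are given in electronic energy, unless something else is named; a barrier is counted from the complex of the two partners. The transition state computed for this step is the exo one. Charges are IAO charges and bond orders are Wiberg bond orders in the IAO basis. The distances to watch are those of C1-C6 and O5-C4. 26% into the stretch of the path in which the bonds change, the electronic energy at B3LYP-D3(BJ)/def2-SVP in the gas phase stands at 13.8 kcal/mol above the complex of the two partners; C1-C6 is 2.32 Å long (bond order 0.22), O5-C4 is 2.52 Å long (0.12). Where does the transition state lie on the path? The transition state comes at 40% of the stretch of the path in which the bonds change. Judged by how far the bond changes have come, the transition state is early. How high is that saddle point? The climb comes out as a 15.8 kcal/mol barrier in electronic energy above the complex of the two partners at B3LYP-D3(BJ)/def2-SVP in the gas phase. Right beside it stands a 24.1 kcal/mol barrier in electronic energy above the complex of the two partners at ωB97M-V/def2-TZVP//B3LYP-D3(BJ)/def2-SVP in the gas phase. The path has a single stage.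

Do C1-C6 and O5-C4 change together or one after the other? Along the path O5-C4 lags behind C1-C6. C1-C6 is half changed at 42% of the stretch of the path in which the bonds change, and O5-C4 is half changed at 65% of that stretch. Which of the two has come further at the transition state? At the transition state, O5-C4 is less advanced than C1-C6. Beyond the saddle point, C1-C6 and O5-C4 remain the bonds to look at. 97% into the stretch of the path in which the bonds change, the electronic energy at B3LYP-D3(BJ)/def2-SVP in the gas phase stands at 20.3 kcal/mol below the complex of the two partners; C1-C6 is 1.55 Å long (bond order 0.99), O5-C4 is 1.63 Å long (0.84). The point at 97% of that stretch is not the path's end: its energy stands 13.1 kcal/mol above the minimum at the product end of the path. The calculation gives a reaction energy in electronic energy between the minima at the two ends of the path at B3LYP-D3(BJ)/def2-SVP in the gas phase that comes to -33.4 kcal/mol. Oxidised sulfur needs a larger basis than def2-SVP. This step's reaction energy is better taken from ωB97M-V/def2-TZVP, which on the same geometries gives -27.9 kcal/mol.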